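I read the drawing before anything else. The reactant is `[H]/N=[C:7](/[CH3:4])C[NH:3]C=O`. C7 is the imine carbon. It carries the methyl carbon C4 and a methylene group. That methylene group is bonded to N3. N3 carries a formyl group and the hydrogen H3. So N3 and C7 are held apart by a single carbon atom.

Now the products: `[H]/N=[C:7]1/C[N:3]1C=O` and `[CH4:4]`. A three-membered ring has appeared, made of C7, the methylene carbon and N3, with the imine nitrogen outside the ring. The methyl group has left as methane. I commit to the bookkeeping. N3-C7 forms. C4-H3 forms. N3-H3 breaks. C4-C7 breaks. The four reacting atoms N3, C7, C4 and H3 make a ring of four at the saddle point.

What would one expect from this alone? The forecaster reasoned that a methyl group is a very poor leaving group, and that its carbon would have to take on carbanion character while it accepts the proton. It thought the formyl group would make N3 a weak nucleophile, and that the proton on N3 would not be acidic enough to compensate. The forecaster judged that closing a three-membered ring would add to the cost. It expected a four-centre array to suit a proton transfer poorly. The forecaster concluded that the barrier should stand above those of ordinary ionic or pericyclic steps. For the geometry, it pictured N3-H3 as stretched with the hydrogen between N3 and C4, and it expected N3-C7 to be contracted from its reactant separation yet longer than the ring bond of the product. The forecaster held that the release of the proton from N3 would be further along than the ring closure.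

I turn to the saddle point itself. The calculation gives lengths of 1.23 Å for C4-H3 and 2.44 Å for N3-C7 and 1.49 Å for N3-H3 and 2.30 Å for C4-C7 at the transition state. On the ring-closing contact: the forecast of 1.65 Å for N3-C7 came out 0.79 Å too short. On the bond from nitrogen to hydrogen: the forecast of 1.30 Å for N3-H3 came out 0.19 Å too short.

Lengths of different bond types are hard to set side by side. I want bond orders. A word on what they are: the charges are IAO charges and the bond orders are of Wiberg's kind, in the IAO basis, at B3LYP-D3(BJ)/def2-SVP on the data set's geometries. On how far the two breaking bonds have come: C4-C7 has made 74% of its change in bond order at the transition state, and N3-H3 has made 69% of its change in bond order. For the two forming bonds: C4-H3 has made 63% of its change in bond order, and N3-C7 has made 25% of its change in bond order. On the pair that was asked about: the blind forecast that N3-H3 would be further along than N3-C7 at the transition state holds: at the transition state, N3-C7 is less advanced than N3-H3. The methyl carbon tells the same about the ring closure: at the transition state, N3-C7 is less advanced than C4-C7.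

Where does the charge sit while C4 is held by two partial bonds? The calculation gives a charge of -0.56 e on C4 at the transition state and a charge of 0.29 e on C7.

Which side does the saddle point look like? On average, the four forming and breaking bonds have made 58% of their change in bond order on average, and the transition state is central.

Only now the energies. The convention: barriers are counted from the reactant as the data set optimised it on its own; unless something else is named they are given in electronic energy, in the gas phase, at B3LYP-D3/TZVP. The energies are the RGD1 data set's own, at B3LYP-D3/TZVP; the set assigned the saddle point to this reaction with a trained classifier and reports no path followed from it at a DFT level; bond orders and charges are ours, at B3LYP-D3(BJ)/def2-SVP on the data set's geometries. How high is the climb? The calculation gives a barrier of 99.7 kcal/mol in electronic energy at B3LYP-D3/TZVP in the gas phase (above the reactant as the data set optimised it on its own). On that number: the blind forecast of 75.0 kcal/mol for the barrier in electronic energy at B3LYP-D3/TZVP in the gas phase (above the reactant as the data set optimised it on its own) came out 24.7 kcal/mol too low. How do the two sides compare? The calculation gives a reaction energy of 50.3 kcal/mol in electronic energy at B3LYP-D3/TZVP in the gas phase (between the molecules of the two sides, each as the data set optimised it on its own). For the way back, from methane and the ring compound, it gives a 49.4 kcal/mol reverse barrier in electronic energy at B3LYP-D3/TZVP in the gas phase (above the separate products, each as the data set optimised it on its own).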